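In `C=C/C=C/[c:2]1o[cH:8][cH:4][cH:5]1.C=C[CH:6]=[O:3]>>C=C/C=C/[C@:2]12O[C@H:8]([CH:4]=[CH:5]1)[O:3][C@H:6]2C=C`, the bonds to be made are C2-C6 and C8-O3. The step drawn here, read from left to right, is a hetero-Diels-Alder reaction of a diene with a heterodienophile.

What does each molecule bring? The furan `C=C/C=C/[c:2]1o[cH:8][cH:4][cH:5]1` carries a butadienyl chain on C2. Its ring oxygen links C2 and C8, and the ring is drawn with double bonds C2-C5 and C4-C8, joined through the single bond C5-C4. These four ring carbons are the diene, with C2 and C8 as its two ends. The partner `C=C[CH:6]=[O:3]` is acrolein, whose carbonyl group C6-O3 is the heterodienophile; C6 bears one hydrogen and a vinyl group.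

Which drawn bonds change apart from the two that are made? C2-C5 drops to a single bond, C4-C8 drops to a single bond, C6-O3 drops to a single bond, and C5-C4 rises to a double bond.

What is new in the product `C=C/C=C/[C@:2]12[CH:5]=[CH:4][C@H:8]([O:3][C@H:6]1C=C)O2`? A six-membered ring runs through C2, C6, O3, C8, C4 and C5, and the old furan oxygen bridges it between C2 and C8. C2 now bears the butadienyl chain, and C8 bears its hydrogen and two oxygens.

What is the arrangement at the saddle point? The reacting atoms form a ring of six atoms there, and it is exo, with vinyl as the reference group.

The two barriers are taken from the separated molecules; one level serves throughout, B3LYP-D3(BJ)/def2-SVP, for geometries and harmonic frequencies too; free energies are for ideal gases at 1 atm each, 298.15 K; in this class two molecules meet at the saddle point. A Gibbs free energy of activation adds to the electronic barrier the changes in zero-point energy, thermal enthalpy and, times minus the temperature, entropy. This step's barrier goes from 27.9 kcal/mol in electronic energy to 42.6 kcal/mol in free energy: by +14.7 kcal/mol. At the saddle point the two partners travel and tumble as one body; the free motion that is lost shows in the entropy term, +14.3 kcal/mol by itself.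

Over 630 counted steps of the class: a median correction of +15.1 kcal/mol, +14.2 kcal/mol to +15.9 kcal/mol for four in five; this step's correction lies inside that range. To estimate a further step of this class, add 15.1 kcal/mol to its electronic barrier and expect to be within 0.9 kcal/mol, as for at least four in five counted steps. On this step the rule predicts 43.0 kcal/mol, the calculation finds 42.6 kcal/mol, 0.4 kcal/mol away, inside the margin.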